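`C1COC(C[C:9](CC2OCCO2)=[O+:3][O-:7])O1`

Two bonds at C9 are at stake, C9-O7 and C9-O3: what becomes of each in `C1COC(C[C:9](CC2OCCO2)=[O+:3][O-:7])O1>>C1COC(C[C:9]2(CC3OCCO3)[O:7][O:3]2)O1`?

As drawn, from left to right, this step is a closure of a carbonyl oxide to a dioxirane.

What is the molecule on the left? It is the carbonyl oxide `[O-:7][O+:3]=[C:9](CC1OCCO1)CC1OCCO1`, an open chain of three reacting atoms with C9 at one end and O7 at the other. C9 is joined to O3 by a double bond. O3 bears the formal positive charge and the terminal O7 the formal negative charge, and these two charges cancel over the whole molecule.

What is the molecule on the right? It is the dioxirane `C1COC(C[C:9]2(CC3OCCO3)[O:7][O:3]2)O1`, in which C9, O3 and O7 make up a three-membered ring. No atom in this structure bears a formal charge. One molecule stands on each side of the arrow, and both have the same atoms in them.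

Which bonds differ between the two drawings? C9-O7 forms, a new bond from the carbon to the terminal oxygen, and this closes the ring. C9-O3 drops to a single bond. As drawn, no bond breaks outright.

What sits at the reacting atoms? O3 and O7 carry no substituent, and C9 carries no hydrogen. C9 bears two identical groups instead, each a methylene group leading to the carbon that lies between the two oxygens of a five-membered dioxolane ring.

Throughout this class one molecule becomes another; for both reaction energies the reactant side's energy is taken off the product side's: a difference between the reactant and the product, each at its lowest located minimum; everything here is at B3LYP-D3(BJ)/def2-SVP in the gas phase, the geometries and harmonic frequencies too. This step's reaction energy: -18.5 kcal/mol in electronic energy, -18.3 kcal/mol with zero-point energy; the correction is +0.2 kcal/mol. The correction is a change in zero-point energy, the energy that every vibration keeps even at absolute zero: no molecule is gained or lost here, so the correction reflects stiffer or softer vibrations, not more or fewer of them. Leaving the class aside and counting all 17,607 computed steps in which one molecule becomes another, none larger than 26 non-hydrogen atoms, the middle one of the corrections is 0.0 kcal/mol; four in five stay between -0.9 kcal/mol and +1.9 kcal/mol; for a step whose class is not counted, that gives the rule by the count of molecules: the electronic reaction energy as it stands, margin 1.9 kcal/mol. Narrowed to this class (32 counted steps) the median correction is +0.6 kcal/mol and four in five fall between +0.3 kcal/mol and +0.8 kcal/mol; the step told here stands under that range. The class's own rule puts the reaction energy with zero-point energy of a further step of the class at its electronic reaction energy plus 0.6 kcal/mol, margin 0.3 kcal/mol, that range's farthest reach from its median, which covers at least four in five of the counted steps; the margins told here describe the correction's spread, not the reaction energy's accuracy. On this step the rule by the count of molecules adds nothing: -18.5 kcal/mol against -18.3 kcal/mol computed, 0.2 kcal/mol apart, inside the count's margin of 1.9 kcal/mol. The class's rule, worked likewise: -18.5 kcal/mol plus 0.6 kcal/mol gives -17.9 kcal/mol, and that lies 0.4 kcal/mol from the computed -18.3 kcal/mol, outside the class's margin of 0.3 kcal/mol; of the two the rule by the count of molecules lands nearer.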